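The forecaster could see the drawn structures, the list of bonds that change, and what was being asked; it could see no geometry and no energy. The reactant is `[H]/N=[C:9](\N)[C:3](=[O:7])[N:2](C)O`. In it the carbonyl carbon C3 sits between the amidine carbon C9 and the nitrogen N2, which carries a methyl group and a hydroxyl group. The products are carbon monoxide, `[O+:7]#[C-:3]`, and `[H]/N=[C:9](\N)[N:2](C)O`. Comparing the two sides, C3-C9 breaks, N2-C3 breaks, and N2-C9 forms, so the three reacting atoms make a triangle.

The forecaster reasoned that C9 would take up the lone pair of N2 readily, since C9 bears two nitrogens and should be strongly polarised. It thought that this lone pair would become available as the bond from N2 to the carbonyl carbon gave. The forecaster judged that the hydroxyl and methyl groups on N2 should add only mild inductive effects. The forecaster argued that the carbonyl carbon would have to give up two sigma bonds within a tight three-centre shift, so the barrier should be that of a demanding shift between neighbouring atoms. For the geometry it expected C3-C9 to be stretched out but not gone, and it expected N2-C9 to be closing at a somewhat shorter distance. The forecaster assumed that making and breaking would be about equally advanced and that the energy change should be moderately unfavourable, so it guessed a central transition state.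

The saddle point and the energies are the RGD1 data set's: electronic energies at B3LYP-D3/TZVP in the gas phase, each side as the set optimised it, each molecule on its own. The set assigned the saddle point to this reaction with a trained classifier and reports no path followed from it at a DFT level. Bond orders (Wiberg, IAO basis) and IAO charges are ours, at B3LYP-D3(BJ)/def2-SVP on the set's geometries.

The new bond is the natural place to begin. The optimised saddle point has N2-C9 measuring 1.65 Å at the transition state, with an N2-C9 bond order of 0.65. On that distance, the forecast of 1.95 Å for N2-C9 was 0.30 Å too long. Next is the bond from the carbonyl carbon to the amidine carbon, where the same structure shows C3-C9 measuring 1.63 Å. The forecast of 2.05 Å for C3-C9 was 0.42 Å too long. The third side of the triangle is N2-C3 measuring 1.65 Å. For the two breaking bonds, the bond order of C3-C9 at the transition state, 0.70, and that of N2-C3, 0.68, are about the same. The carbonyl itself shows a C3-O7 bond order of 1.99 at the transition state.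

What these values mean as shares of each bond's change between reactant and product is a separate question. For the bond that forms, N2-C9 stands at 60% of its change in bond order. For the two that break, C3-C9 stands at 23% of its change in bond order, and N2-C3 stands at 43% of its change in bond order. At the transition state, N2-C9 is further along than C3-C9. By these shares, making runs ahead of breaking, against the forecaster's guess that the two would be about equally advanced. On average the three forming and breaking bonds stand at 42% of their change in bond order at the transition state. As to where the saddle point lies between the two sides, the blind forecast that the transition state would be central holds: this is a central transition state.

Now the energies. Losing carbon monoxide comes with a reaction energy that comes to 16.2 kcal/mol. Putting carbon monoxide back in between N2 and C9 faces a reverse barrier of 64.1 kcal/mol above the separate products. In the forward direction the calculation gives a barrier of 80.3 kcal/mol above the reactant. Against that figure, the blind forecast of 58.0 kcal/mol for the barrier was 22.3 kcal/mol too low.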